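The first thought starts from this drawing: `Fc1ccccc1-c1cc[c:7]([N:2]=[N+:5]=[N-:9])[n:1]c1>>Fc1ccccc1-c1cc[c:7]2[n:2][n:5][n:9][n:1]2c1`. The forecaster reasoned that the end of the azide chain would swing back onto the ring nitrogen and bond to it in a single concerted move. The step drawn here, read from left to right, is an azide-tetrazole ring closure.

On the left, a six-membered ring holds the nitrogen N1. Its neighbour C7 carries the azide chain, which runs N2, N5, N9. On the right, N9 is bonded to N1, and the atoms C7, N2, N5, N9 and N1 make a five-membered ring fused to the six-membered one. The fluorophenyl group stays on the six-membered ring on both sides.

The forecaster reasoned that N1 would be a modest nucleophile, with its lone pair aimed where N9 must arrive. The forecaster argued that N9 would be a good electrophile because N5 would accept the electron pair as the new bond formed. The forecaster assumed that the azide would have to turn toward N1 from a slightly lower form, and that this cost would count in the barrier. The aryl group was expected to reduce the pull of N1 on N9 and to raise the barrier slightly. The forecaster judged that closures of this family would go easily, and that the barrier should stay moderate on that account. It pictured the N1-N9 distance shrinking from the turned azide to the finished ring. It reasoned that the transition state would sit roughly midway along that distance, and it concluded that the transition state would be central.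

Now to the calculation, starting with the height of the step. Unless something else is named, an energy here is a free energy (harmonic, 1 M) at ωB97M-V/def2-TZVP on geometries from B3LYP-D3(BJ)/def2-SVP in the gas phase, and a barrier is counted from the reactant at its lowest located minimum. For this ring closure the calculation has a barrier in free energy (harmonic, 1 M) above the reactant at its lowest located minimum at ωB97M-V/def2-TZVP//B3LYP-D3(BJ)/def2-SVP in the gas phase that comes to 20.4 kcal/mol. The blind forecast of 23.0 kcal/mol for the barrier in free energy (harmonic, 1 M) above the reactant at its lowest located minimum at ωB97M-V/def2-TZVP//B3LYP-D3(BJ)/def2-SVP in the gas phase lies 2.6 kcal/mol over the calculated value. Over the whole step comes a reaction energy of -2.2 kcal/mol in free energy (harmonic, 1 M) between the separate, relaxed molecules of the two sides at ωB97M-V/def2-TZVP//B3LYP-D3(BJ)/def2-SVP in the gas phase.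

Then the new bond itself, the one joining the ring nitrogen to the end of the chain. The path ends with N1-N9 at 1.35 Å at the product end of the path, and its saddle point has N1-N9 at 1.98 Å at the transition state. The forecast of 1.90 Å for N1-N9 is 0.08 Å shorter than the calculated value and counts as a hit.

Next come the bonds as the electrons see them. The bond orders are of Wiberg's kind, in the IAO basis and the charges are IAO charges, at B3LYP-D3(BJ)/def2-SVP. The optimised saddle point shows an N1-N9 bond order of 0.45 at the transition state, a C7-N2 bond order of 1.19 and an N5-N9 bond order of 2.09.

Now the charges on the two atoms that get joined. The ring nitrogen has -0.31 e on N1 at the reactant end of the path, against -0.18 e on N1 at the transition state. The terminal nitrogen of the chain has -0.13 e on N9 at the reactant end of the path, against -0.07 e on N9 at the transition state.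

What remains is the shape of the path. Along the path the bonds change in one stage. N1-N9 has made 37% of its change in bond order at the transition state. As for where the saddle point sits on that path, the blind forecast that the transition state would be central does not hold: the transition state is early.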